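How does the barrier of this ring closure come out in two kinds of calculation, and what do I allow for on a next step of its kind?

Start with the drawing, `C/[CH:2]=[C:3](O)/[N:8]=[C:6](\C)O>>C[C@@H:2]1[C:3](O)=[N:8][C@@:6]1(C)O`: a methyl group and a hydrogen sit on C2, a hydroxyl group on C3, a methyl group and a hydroxyl group on C6, and N8 stands between C3 and C6 with no hydrogen on it. The class of this step gathers steps that start from one molecule, drawn from a public data set and recomputed alike, in each of which, as here, a carbon-carbon bond forms, a carbon-nitrogen single bond becomes a double bond, a carbon-carbon double bond becomes a single bond and a carbon-nitrogen double bond becomes a single bond. For the class it counts which bonds change and which of them share an atom, nothing else in the molecule; no member has more than 10 non-hydrogen atoms.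

The reactant is one open chain with two double bonds, a carbon-carbon one between C2 and C3 and a carbon-nitrogen one between N8 and C6, linked through the single bond from C3 to N8. C2 and C6 are the two ends of this stretch, and C6-C2 forms between them as the new bond. C3-C2 drops to a single bond, C3-N8 rises to a double bond, and C6-N8 drops to a single bond. The product is a four-membered ring, drawn with defined stereocentres at C2 and C6. C2 now bears four single bonds, and C6 likewise, while C3 carries the double bond to the ring nitrogen.

Gas phase, electronic energies, barriers from the minimum at the reactant end of the path; the geometries come from B3LYP-D3(BJ)/def2-SVP. At M06-2X/def2-TZVP this step's barrier is 34.5 kcal/mol, at ωB97M-V/def2-TZVP 32.5 kcal/mol: a move by -2.0 kcal/mol. That move has a median of -2.1 kcal/mol in its class (289 steps computed alike) and runs from -2.8 kcal/mol to -1.5 kcal/mol in eight of ten: this step lies inside that span. For a next step of this class computed alike, add the class's median to its barrier at M06-2X/def2-TZVP and allow 0.7 kcal/mol either way for the barrier at ωB97M-V/def2-TZVP: of the steps counted, eight of ten or more bear that out. Taken as it is, this step's barrier at M06-2X/def2-TZVP misses the one at ωB97M-V/def2-TZVP by 2.0 kcal/mol; with the median added it reads 32.4 kcal/mol and misses by 0.1 kcal/mol: within the allowance. This step is one of the 289 steps counted.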